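In `C[N+:7](=[CH2:8])[CH2-:5]`, N7 carries a methyl group and the formal positive charge, C8 is a methylene end joined to N7 by a double bond, and C5 is a methylene end with the formal negative charge. In `C/[CH:3]=[CH:2]\C1OCCO1`, the double bond links C3, which carries a methyl group, to C2, which carries a five-membered ring with two oxygen atoms; as drawn, these two groups stand on the same side of the double bond. The step as drawn is `C[N+:7](=[CH2:8])[CH2-:5].C/[CH:3]=[CH:2]\C1OCCO1>>C[N:7]1[CH2:8][C@@H:3](C)[C@@H:2](C2OCCO2)[CH2:5]1`. The step drawn here, read from left to right, is a 1,3-dipolar cycloaddition of an azomethine ylide to an alkene. Two bonds form, C8-C3 and C5-C2, and a five-membered ring closes through N7, C8, C3, C2 and C5. C8-N7 drops to a single bond, and C3-C2 drops to a single bond. In the drawn product, C3 and C2 are stereocentres, C8 and C5 are ring methylene groups, and N7 keeps its methyl group and bears no formal charge. The ring with two oxygen atoms stays intact on C2. The calculation reaches a transition state of the endo kind, with the methyl group on C3 as the reference group, and the reacting atoms form a ring of five atoms there.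

For the path, what follows is electronic energy at B3LYP-D3(BJ)/def2-SVP in the gas phase, with each barrier counted from the complex of the two partners, wherever nothing else is named. The bond orders are of Wiberg's kind, in the IAO basis. The distances to watch are those between C8 and C3 and between C5 and C2: once 25% of the stretch of the path in which the bonds change lies behind, the electronic energy at B3LYP-D3(BJ)/def2-SVP in the gas phase has come to 2.0 kcal/mol above the complex of the two partners; C8-C3 measures 2.57 Å (bond order 0.20), C5-C2 measures 2.58 Å (0.18).

Where does the transition state lie? The transition state is reached at 30% of the stretch of the path in which the bonds change. The climb to that saddle point comes out as a 2.2 kcal/mol barrier in electronic energy above the complex of the two partners at B3LYP-D3(BJ)/def2-SVP in the gas phase. The same saddle point carries a 3.8 kcal/mol barrier in electronic energy above the complex of the two partners at ωB97M-V/def2-TZVP//B3LYP-D3(BJ)/def2-SVP in the gas phase. How far have the forming bonds come at that saddle point? At the transition state the two forming bonds stand, on average, at 20% of their change in bond order; under 40% counts as early and over 60% as late, so it is early; the per cent of the stretch measures something else, the place on the way.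

Do C8-C3 and C5-C2 change together or one after the other? Along the path C8-C3 and C5-C2 change together. The path has a single stage. Where does each of the two new bonds reach the midpoint of its change? C8-C3 reaches half of its change at 52% of the stretch of the path in which the bonds change, and C5-C2 reaches half of its change at 54% of that stretch.

The bonds C8-C3 and C5-C2 are the ones to read once more: once 97% of the stretch of the path in which the bonds change lies behind, the electronic energy at B3LYP-D3(BJ)/def2-SVP in the gas phase has come to 47.9 kcal/mol below the complex of the two partners; C8-C3 measures 1.71 Å (bond order 0.92), C5-C2 measures 1.73 Å (0.90). At 97% of that stretch the path is not yet at its end: the energy there lies 11.0 kcal/mol above the minimum at the product end of the path. The step carries a -58.9 kcal/mol reaction energy in electronic energy between the minima at the two ends of the path at B3LYP-D3(BJ)/def2-SVP in the gas phase.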